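`CO[C:4]1=[C:1](OC)[C@H:5](C(C)C)[C:7]1=O`

C7-C5 breaks, C7-C4 rises to a double bond, C1-C5 rises to a double bond, and C4-C1 drops to a single bond; no pair of separate atoms becomes joined. The reaction, with its reacting atoms labelled, is `CO[C:4]1=[C:1](OC)[C@H:5](C(C)C)[C:7]1=O>>CO[C:4](/[C:1](OC)=[CH:5]/C(C)C)=[C:7]=O`. The reactant, `COC1=C(OC)[C@H](C(C)C)C1=O`, is a four-membered carbocycle with a ketone and a double bond in the ring. Its labelled form is `CO[C:4]1=[C:1](OC)[C@H:5](C(C)C)[C:7]1=O`. C7 is the ketone carbon: it bears the carbonyl oxygen and is joined within the ring to C4 and C5. C4 and C1 are the two alkene carbons of the ring, and each carries a methoxy group. C5 is the saturated ring carbon and the one stereocentre of the reactant; its four substituents are a hydrogen, an isopropyl group, C1 and C7. The isopropyl group therefore stands on a ring carbon next to both the ketone carbon and a methoxy-bearing alkene carbon.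

The product, `COC(=C=O)/C(=C/C(C)C)OC`, is an open-chain isomer of the reactant, and its labelled form is `CO[C:4](/[C:1](OC)=[CH:5]/C(C)C)=[C:7]=O`. Its labelled carbons run along the chain as C7, C4, C1 and C5. The chain ends in a ketene unit, with C7 between C4 and the former ketone oxygen. No group leaves or enters, and every substituent stays on the carbon that carried it in the ring. C4 and C1 keep their methoxy groups, which remain on adjacent carbons. C5 keeps its hydrogen and its isopropyl group and is now an alkene carbon. The stereocentre at C5 is gone in the product, and a stereogenic double bond takes its place. As drawn, that double bond between C1 and C5 places the isopropyl group trans to C4 and cis to the methoxy group on C1.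

This reaction's class has a card, which rests on 35 reactions of our own computing; each is, as drawn, an electrocyclic ring opening of a cyclobutenone to a vinylketene, and has a path that joins its two ends; all of them are computed here along the path that forms the new stereogenic double bond in the (Z) form, start from a cyclobutenone with a group at position 4, and have an alkyl group as their varied group. The level is ωB97M-V/def2-TZVP//B3LYP-D3(BJ)/def2-SVP in the gas phase, the energies are electronic, and a barrier counts from the minimum at the reactant end of the path. The card's barriers have a median of 31.8 kcal/mol; eight of ten lie between 25.5 kcal/mol and 37.3 kcal/mol. How far such an estimate carries, the members show: left out in turn and given the median of the others, they are missed by 3.9 kcal/mol on the mean; for 34% of them the estimate lies within two kcal/mol. For this reaction the estimate, the median of the other members, is 32.0 kcal/mol. Computed for this reaction itself, the barrier is 31.1 kcal/mol. That lies inside the span of the card's middle eight tenths. The estimate came out 0.9 kcal/mol too high, a miss smaller than the card's mean error of 3.9 kcal/mol. At the saddle point, C7-C5: between 2.10 Å and 2.17 Å in eight of ten of the card's reactions, 2.12 Å by the card's estimate, 2.24 Å in the calculation. Judged by how far the bond changes have come, the transition state is late.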